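`C/[N+:2]([CH2-:3])=[CH:5]\C#N.C[CH:6]=[CH2:9]>>C[N:2]1[CH2:3][C@@H:6](C)[CH2:9][C@@H:5]1C#N`

`C/[N+:2]([CH2-:3])=[CH:5]\C#N.CC(=O)N[CH:6]=[CH2:9]>>CC(=O)N[C@@H:6]1[CH2:3][N:2](C)[C@@H:5](C#N)[CH2:9]1`

Taken from left to right as drawn, the one reaction is a 1,3-dipolar cycloaddition of an azomethine ylide to an alkene and so is the other.

The methyl member and the acetamido member have the same azomethine ylide on the left-hand side: the methylene end C3 and the cyano-bearing carbon C5 flank the nitrogen N2, with a positive formal charge on N2 and a negative one on C3. Beside the ylide stands an alkene with the carbons C6 and C9, of which C9 is a terminal methylene. The right-hand side of each reaction is one molecule with a five-membered ring. That ring has two bonds that the left-hand side lacks: C5-C9 forms, and C3-C6 forms. The alkene bond C9-C6 drops to a single bond, and the double bond between nitrogen and C5 appears as a single bond; no two bonded atoms are separated on the right-hand side. The formal charges on N2 and C3 are gone. The one group that is changed stands on C6: a methyl group in the methyl member, and an acetamido group, attached through its nitrogen, in the acetamido member. On the left-hand side it sits directly on the alkene carbon C6; on the right-hand side it sits directly on the ring carbon C6, an atom that holds the new bond C3-C6.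

Structures are not part of the comparison: reactants and products are those of B3LYP-D3(BJ)/def2-SVP, and so are the harmonic frequencies; a reaction energy is, for both members, the difference between the separate, relaxed molecules of the two sides, left-hand side subtracted from right-hand side; lower means further towards the negative; at 1.0 kcal/mol or less apart, two reaction energies are too close to call; the four reaction energies are computed at B3LYP-D3(BJ)/def2-SVP for the gas phase; free energy is meant at 298.15 K, with each molecule as an ideal gas at 1 atm; a product that is one molecule has less free motion than the two reactants had, and only the free energy counts that loss of entropy.

The methyl member has a reaction energy of -56.7 kcal/mol in electronic energy, the acetamido member one of -51.9 kcal/mol; the difference comes to 4.8 kcal/mol, and the lower value belongs to the methyl member.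

The reaction energies in free energy are -39.3 kcal/mol (the methyl member) and -34.6 kcal/mol (the acetamido member), so that the methyl member lies 4.7 kcal/mol lower.

The acetamido member's reaction energy less the methyl member's equals the energy of an exchange on paper, in which the acetamido member's reaction runs forwards and the methyl member's backwards.

The methyl member's reaction energy shifts by +17.4 kcal/mol between electronic energy and free energy; the acetamido member's shifts by +17.3 kcal/mol; that takes the difference from +4.8 kcal/mol to +4.7 kcal/mol: a change of 0.1 kcal/mol.

The count for this class covers 381 pairs built from 354 reactions: the median sizes are 18.6 kcal/mol for the shift of a reaction energy and 0.5 kcal/mol for the change of a difference; in eight pairs out of ten the change stays at 1.0 kcal/mol or less; 298 pairs can be ranked in electronic energy, and in free energy the ranking is unchanged in 278, reversed in none and lost, as too close, in 20; this pair is part of that count.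

Looking ahead to the next pair of this class, the difference in electronic energy is kept as the estimate in free energy, with 1.0 kcal/mol either way covering eight cases out of ten; the ranking is kept in 278 of 298 ranked pairs; the 0.5 kcal/mol of a difference compares with 18.6 kcal/mol for a reaction energy on its own: at least double; the counts compare one setting with the other and give no verdict on the harmonic treatment.

This pair: a change of 0.1 kcal/mol in the difference, within the 1.0 kcal/mol that covers eight pairs in ten; the ranking is the same both times: the methyl member lies lower in electronic energy and in free energy.

How often such an estimate holds was counted on some computed cases of the class; for further cases it may hold less often.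

On the same geometries the more reliable ωB97M-V/def2-TZVP gives electronic reaction energies of -64.1 kcal/mol for the methyl member and -60.4 kcal/mol for the acetamido member.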